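Read what sits on the reacting atoms in the reaction as drawn: `[H]/N=[C:2](\C=C)[N+:5]#[C-:7]>>[H]/N=[C:2](\C=C)[C:7]#[N:5]`. What changes in this step is this: a carbon-carbon bond forms and a carbon-nitrogen bond breaks; the class of this step holds steps that start from one molecule, taken from a public data set and computed anew, that share one pattern of such changes with it. Membership goes by the changing bonds and by which of them share an atom, not by what else the molecule bears; the largest member has 10 non-hydrogen atoms.

Take the reactant and start at C2. What does C2 carry? It has three neighbours: an imine nitrogen joined by a double bond and bearing a hydrogen, a vinyl group joined by a single bond, and N5 of an isocyano group. What does that isocyano group look like as drawn? A triple bond joins N5 to C7, N5 carries a formal positive charge, and C7 carries a formal negative charge. C7 is the terminal atom of the group, with no other neighbour. You are looking at an isocyanide, attached through its nitrogen to the imine carbon.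

Which bonds must change? The C2-N5 bond breaks, and a new bond, C2-C7, forms. At the saddle point, C2, N5 and C7 form a ring of three atoms. And what is new in the product? It is a nitrile: C2 now bears a cyano group through C7, N5 is the terminal atom, and the formal charges are gone.

Barriers from the minimum at the reactant end of the path, in electronic energy, in the gas phase, on geometries optimised at B3LYP-D3(BJ)/def2-SVP. The barrier of this step: 41.4 kcal/mol at B3LYP-D3(BJ)/def2-SVP; 36.2 kcal/mol at ωB97M-V/def2-TZVP; the move, -5.2 kcal/mol. Among the 155 steps of its class computed alike the median move is +0.3 kcal/mol; between -5.1 kcal/mol and +6.3 kcal/mol lie eight of ten: this step lies under the lower end of that span. In the median the class hardly moves, by +0.3 kcal/mol: what matters is the allowance; for a next step of this class computed alike, add the class's median to its barrier at B3LYP-D3(BJ)/def2-SVP and allow 6.0 kcal/mol either way for the barrier at ωB97M-V/def2-TZVP: in the class itself that held for eight of ten or more of the steps. Taken as it is, this step's barrier at B3LYP-D3(BJ)/def2-SVP misses the one at ωB97M-V/def2-TZVP by 5.2 kcal/mol; with the median added it reads 41.7 kcal/mol and misses by 5.5 kcal/mol: within the allowance; here the barrier at B3LYP-D3(BJ)/def2-SVP taken as it is lies nearer than the sum; the allowance is the greater distance from the median to an end of the span, so a step past the end nearer the median may still lie within it. This step is one of the 155 steps counted.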